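`C[N-:9][N+:6]#[C:8]C(F)(F)F.CCC[CH:7]=[CH2:2]`

The reacting atoms form a ring of five atoms at the saddle point: C8, N6, N9, C2 and C7. I start there. One molecule is `C[N-:9][N+:6]#[C:8]C(F)(F)F`. N9 carries the methyl group and the negative charge, N6 carries the positive charge, and C8 carries the trifluoromethyl group. The other molecule is `[CH2:2]=[CH:7]CCC`, with the propyl chain on C7 and a methylene end at C2. Two bonds form: C8-C7 and N9-C2. C7-C2 drops to a single bond. C8-N6 is drawn as a triple bond in the reactant and as a double bond in the product, `CCC[C@H]1CN(C)N=C1C(F)(F)F`.

The saddle point and the minima on both sides were optimised at B3LYP-D3(BJ)/def2-SVP. Every other level here is a single point on those structures. I have three questions. How high is the barrier at each level? What does the reaction energy come to at each? How large is each shift against the level of the optimisation, and in which direction? What follows is electronic energy at B3LYP-D3(BJ)/def2-SVP in the gas phase wherever nothing else is named, with each barrier counted from the separated molecules. I begin with the level of the optimisation, and the calculation finds a 2.2 kcal/mol barrier in electronic energy above the separated molecules at B3LYP-D3(BJ)/def2-SVP in the gas phase. I go on to the next name on my list, which carries an 8.3 kcal/mol barrier in electronic energy above the separated molecules at B3LYP/def2-SVP//B3LYP-D3(BJ)/def2-SVP in the gas phase. The third name brings a 5.1 kcal/mol barrier in electronic energy above the separated molecules at M06-2X/6-31G(d)//B3LYP-D3(BJ)/def2-SVP in the gas phase. The fourth name brings a 4.9 kcal/mol barrier in electronic energy above the separated molecules at PBE0-D3(BJ)/def2-TZVP//B3LYP-D3(BJ)/def2-SVP in the gas phase.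

Now I turn to the product side of the step and keep the same order of names. I note a -71.0 kcal/mol reaction energy in electronic energy between the separate, relaxed molecules of the two sides at B3LYP-D3(BJ)/def2-SVP in the gas phase. Beside it I write a -64.0 kcal/mol reaction energy in electronic energy between the separate, relaxed molecules of the two sides at B3LYP/def2-SVP//B3LYP-D3(BJ)/def2-SVP in the gas phase. Next comes a -79.5 kcal/mol reaction energy in electronic energy between the separate, relaxed molecules of the two sides at M06-2X/6-31G(d)//B3LYP-D3(BJ)/def2-SVP in the gas phase. The list closes with a -73.6 kcal/mol reaction energy in electronic energy between the separate, relaxed molecules of the two sides at PBE0-D3(BJ)/def2-TZVP//B3LYP-D3(BJ)/def2-SVP in the gas phase.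

Back to the barrier, and to the shifts. I take the dispersion term on its own. At B3LYP-D3(BJ)/def2-SVP, in electronic energy, the D3(BJ) dispersion term lowers the barrier, counted from the separated molecules, by 6.2 kcal/mol. Now the third name on my list. Set against B3LYP-D3(BJ)/def2-SVP, M06-2X/6-31G(d)//B3LYP-D3(BJ)/def2-SVP raises the barrier, counted from the separated molecules, by 2.9 kcal/mol, both in electronic energy in the gas phase. The fourth name remains. Set against B3LYP-D3(BJ)/def2-SVP, PBE0-D3(BJ)/def2-TZVP//B3LYP-D3(BJ)/def2-SVP raises the barrier, counted from the separated molecules, by 2.7 kcal/mol, both in electronic energy in the gas phase.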